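The reactant `CC(=O)N1CC=C1c1ccc(F)cc1` contains a four-membered ring, with an acetyl group on its nitrogen and a para-fluorophenyl group on one carbon of its double bond. The labelled reaction is `CC(=O)[N:9]1[CH2:4][CH:8]=[C:3]1c1ccc(F)cc1>>CC(=O)/[N:9]=[C:3](\c1ccc(F)cc1)[CH:8]=[CH2:4]`. In it the ring nitrogen is N9, the carbon bearing the fluorophenyl group is C3, its ring neighbour with one hydrogen is C8, and the methylene carbon bonded to N9 is C4. As drawn, from left to right, this step is a ring opening of N-acyl-2-azetines to N-acyl-1-azadienes. N9-C4 breaks, N9-C3 rises to a double bond, C8-C4 rises to a double bond, and C3-C8 drops to a single bond. On the product side the acetyl group remains on N9 and the fluorophenyl group on C3, while C4 is now a methylene end.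

How high is the saddle point of this step above the reactant, what reaction energy stands beside that barrier, and how far do these numbers differ from level to level? The saddle point and the minima on both sides were optimised at B3LYP-D3(BJ)/def2-SVP, and each further level is a single point on those structures. Energies are given in electronic energy at B3LYP-D3(BJ)/def2-SVP in the gas phase and a barrier is counted from the reactant at its lowest located minimum, unless something else is named. The geometry's own level yields a barrier of 35.6 kcal/mol in electronic energy above the reactant at its lowest located minimum at B3LYP-D3(BJ)/def2-SVP in the gas phase. Beside it stands a -8.1 kcal/mol reaction energy in electronic energy between the reactant and the product, each at its lowest located minimum at B3LYP-D3(BJ)/def2-SVP in the gas phase.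

The first single point exchanges the basis set alone. This calculation yields a barrier of 33.0 kcal/mol in electronic energy above the reactant at its lowest located minimum at B3LYP-D3(BJ)/def2-TZVP//B3LYP-D3(BJ)/def2-SVP in the gas phase, and with it comes a -12.3 kcal/mol reaction energy in electronic energy between the reactant and the product, each at its lowest located minimum at B3LYP-D3(BJ)/def2-TZVP//B3LYP-D3(BJ)/def2-SVP in the gas phase. With B3LYP-D3(BJ)/def2-SVP as the reference, B3LYP-D3(BJ)/def2-TZVP//B3LYP-D3(BJ)/def2-SVP gives a barrier, counted from the reactant at its lowest located minimum, that is 2.6 kcal/mol lower, in electronic energy in the gas phase.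

The next two levels take up another functional, first with the basis set of the geometry and then with the basis set of the single point just named. The first of these yields a barrier of 40.1 kcal/mol in electronic energy above the reactant at its lowest located minimum at PBE0-D3(BJ)/def2-SVP//B3LYP-D3(BJ)/def2-SVP in the gas phase, alongside a -2.3 kcal/mol reaction energy in electronic energy between the reactant and the product, each at its lowest located minimum at PBE0-D3(BJ)/def2-SVP//B3LYP-D3(BJ)/def2-SVP in the gas phase. With B3LYP-D3(BJ)/def2-SVP as the reference, PBE0-D3(BJ)/def2-SVP//B3LYP-D3(BJ)/def2-SVP gives a barrier, counted from the reactant at its lowest located minimum, that is 4.5 kcal/mol higher, in electronic energy in the gas phase. The second yields a barrier of 37.9 kcal/mol in electronic energy above the reactant at its lowest located minimum at PBE0-D3(BJ)/def2-TZVP//B3LYP-D3(BJ)/def2-SVP in the gas phase, alongside a -5.8 kcal/mol reaction energy in electronic energy between the reactant and the product, each at its lowest located minimum at PBE0-D3(BJ)/def2-TZVP//B3LYP-D3(BJ)/def2-SVP in the gas phase. With B3LYP-D3(BJ)/def2-SVP as the reference, PBE0-D3(BJ)/def2-TZVP//B3LYP-D3(BJ)/def2-SVP gives a barrier, counted from the reactant at its lowest located minimum, that is 2.3 kcal/mol higher, in electronic energy in the gas phase.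

Two further functionals remain, both with that same basis set. One calculation yields a barrier of 37.5 kcal/mol in electronic energy above the reactant at its lowest located minimum at ωB97M-V/def2-TZVP//B3LYP-D3(BJ)/def2-SVP in the gas phase, together with a -9.5 kcal/mol reaction energy in electronic energy between the reactant and the product, each at its lowest located minimum at ωB97M-V/def2-TZVP//B3LYP-D3(BJ)/def2-SVP in the gas phase. With B3LYP-D3(BJ)/def2-SVP as the reference, ωB97M-V/def2-TZVP//B3LYP-D3(BJ)/def2-SVP gives a barrier, counted from the reactant at its lowest located minimum, that is 1.9 kcal/mol higher, in electronic energy in the gas phase. The remaining calculation yields a barrier of 39.2 kcal/mol in electronic energy above the reactant at its lowest located minimum at ωB97X-D/def2-TZVP//B3LYP-D3(BJ)/def2-SVP in the gas phase, together with a -7.7 kcal/mol reaction energy in electronic energy between the reactant and the product, each at its lowest located minimum at ωB97X-D/def2-TZVP//B3LYP-D3(BJ)/def2-SVP in the gas phase. With B3LYP-D3(BJ)/def2-SVP as the reference, ωB97X-D/def2-TZVP//B3LYP-D3(BJ)/def2-SVP gives a barrier, counted from the reactant at its lowest located minimum, that is 3.6 kcal/mol higher, in electronic energy in the gas phase.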